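Let us put `[H]/N=[C:8](C)/[C:6](C)=[N:3]\[O:5]O>>C[C:6]#[N:3].[H]/N=[C:8](\C)[O:5]O` on the board and begin where the forecaster begins. The forecaster pictured the hydroperoxy oxygen leaving nitrogen and being caught by the imine carbon, while that carbon's bond to its neighbour gives way and a nitrile is set loose. We can read the bookkeeping off the drawing ourselves. C8-O5 forms. C6-C8 breaks, and O5-N3 breaks. The reacting atoms C8, C6, N3 and O5 make a ring of four at the saddle point.

How high would the barrier be? The forecaster reasoned that the nitrogen-oxygen bond is weak, and it reasoned that the neighbouring oxygen weakens it further. It thought that the products, with a carbon-nitrogen triple bond and a new carbon-oxygen bond, should pull the barrier down. Against this, the forecaster argued that a four-centre arrangement is costly, and that cleaving a sigma bond between two trigonal carbons is costly too. It concluded that the barrier should be high for a thermal step, though below what it thought usual for four-centre shifts.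

On the geometry, the forecaster expected the carbon-carbon bond to be only moderately stretched at the transition state. The forecaster pictured the hydroperoxy group swinging toward C8, and it expected the new carbon-oxygen contact to be still long there. The forecaster judged that the transition state should be early, since it expected a strongly favourable reaction energy and a small carbon-carbon stretch.

The RGD1 data set gives the saddle point and the energies: electronic energies at B3LYP-D3/TZVP in the gas phase, each side as the set optimised it, each molecule on its own. Ours, on the set's geometries, are the bond orders (Wiberg, IAO basis) and the IAO charges, at B3LYP-D3(BJ)/def2-SVP. The set assigned the saddle point to this reaction with a trained classifier, and it reports no path followed from it at a DFT level.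

We go round the ring bond by bond. For the forming bond the optimised saddle point has C8-O5 at 1.72 Å at the transition state. On this contact: the forecast of 2.05 Å for C8-O5 came out 0.33 Å too long. Next we look at the carbon-carbon bond, and the same structure shows C6-C8 at 1.70 Å. The forecast of 1.75 Å for C6-C8 came out 0.05 Å too long, which counts as a hit. The remaining breaking bond comes out as O5-N3 at 2.05 Å.

Lengths are one view of this picture, and bond orders are another. In the bond orders we find C8-O5 with a bond order of 0.58, C6-C8 with a bond order of 0.65 and O5-N3 with a bond order of 0.36. The nitrile in the making appears as C6-N3 with a bond order of 2.19. As shares of each bond's change: C8-O5 stands at 53% of its change in bond order, and C6-C8 stands at 33% of its change in bond order. For the nitrogen-oxygen bond, O5-N3 stands at 64% of its change in bond order. Averaging them, the three forming and breaking bonds have made 50% of their change in bond order on average. As to where the saddle point lies between the two sides, the blind forecast that the transition state would be early does not hold: the saddle point is central.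

Now the energies. Between reactant and products the calculation finds a reaction energy of -34.5 kcal/mol. For the back reaction that leaves a reverse barrier of 85.6 kcal/mol above the separate products. In the forward direction we have a barrier above the reactant that comes to 51.1 kcal/mol. And for this last item, the blind forecast of 50.0 kcal/mol for the barrier came out 1.1 kcal/mol too low, which counts as a hit.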